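The reaction as drawn is `Fc1cccc(-c2cc[n:6][c:7]([N:3]=[N+:2]=[N-:9])c2)c1>>Fc1cccc(-c2cc[n:6]3[n:9][n:2][n:3][c:7]3c2)c1`. An azide group stands on C7 of a pyridine ring, and C7 is the direct neighbour of the ring nitrogen N6. The chain runs from C7 through N3 and N2 to the terminal nitrogen N9. A fluorophenyl group sits on the ring carbon opposite N6, outside the atoms that react. Only one bond forms, N6-N9, and none breaks. The product has a five-membered ring of four nitrogens and one carbon, fused to the six-membered pyridine ring.

As drawn, from left to right, this step is an azide-tetrazole ring closure.

From these structures one would expect the lone pair on N6 to attack N9. The forecaster reasoned that this lone pair and N3 would repel each other. It mistakenly expected the reactant to hold the azide turned away from N6, though repulsion between the N6 and N3 lone pairs in fact favours the azide turned towards N6. On the forecaster's premise, reaching the saddle point would cost a rotation into the syn arrangement and a bending of the nearly linear azide. The forecaster judged that bending to be the main source of the barrier. The forecaster also reasoned that N6 would be a modest nucleophile and that N9 would be a weak electrophile. The forecaster judged the effect of the fluorophenyl group on both energies to be small. On the energy of the whole step, the forecaster reasoned that the closed form would trade weak cumulated azide bonding for a tetrazole ring fused to the pyridine. The closed form should then lie below the open azide.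

The height of the climb needs a convention. The level is ωB97M-V/def2-TZVP//B3LYP-D3(BJ)/def2-SVP in the gas phase and the energies are given in electronic energy, unless something else is named; a barrier is counted from the reactant at its lowest located minimum. For this ring closure the calculation arrives at a barrier of 20.2 kcal/mol in electronic energy above the reactant at its lowest located minimum at ωB97M-V/def2-TZVP//B3LYP-D3(BJ)/def2-SVP in the gas phase. The blind forecast of 22.0 kcal/mol for the barrier in electronic energy above the reactant at its lowest located minimum at ωB97M-V/def2-TZVP//B3LYP-D3(BJ)/def2-SVP in the gas phase lies 1.8 kcal/mol over the calculated value and counts as a hit.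

The path has a starting point of its own, the minimum at its reactant end. That end of the path yields a barrier of 20.2 kcal/mol in electronic energy above the minimum at the reactant end of the path at ωB97M-V/def2-TZVP//B3LYP-D3(BJ)/def2-SVP in the gas phase.

The next thing to vary is the method, with the nuclei left where they are. On the geometries optimised at B3LYP-D3(BJ)/def2-SVP, the saddle point's and those of the minima on both sides, the barrier in electronic energy above the reactant at its lowest located minimum in the gas phase comes to 20.6 kcal/mol at B3LYP-D3(BJ)/def2-SVP, 21.3 kcal/mol at M06-2X/6-31G(d), 20.1 kcal/mol at PBE0-D3(BJ)/def2-TZVP, 21.9 kcal/mol at ωB97X-D/def2-TZVP and 20.2 kcal/mol at ωB97M-V/def2-TZVP. Each of these values can then be set against the one from the method that supplied the geometries. In electronic energy in the gas phase, the change from B3LYP-D3(BJ)/def2-SVP to M06-2X/6-31G(d)//B3LYP-D3(BJ)/def2-SVP moves the barrier, counted from the reactant at its lowest located minimum, by 0.6 kcal/mol, which counts as about the same. In electronic energy in the gas phase, the change from B3LYP-D3(BJ)/def2-SVP to PBE0-D3(BJ)/def2-TZVP//B3LYP-D3(BJ)/def2-SVP moves the barrier, counted from the reactant at its lowest located minimum, by 0.6 kcal/mol, which counts as about the same. In electronic energy in the gas phase, the change from B3LYP-D3(BJ)/def2-SVP to ωB97X-D/def2-TZVP//B3LYP-D3(BJ)/def2-SVP raises the barrier, counted from the reactant at its lowest located minimum, by 1.3 kcal/mol.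

Two continuum solvents remain, each treated in two models. Going from the gas phase to a conductor-like polarizable continuum model of toluene at B3LYP-D3(BJ)/def2-SVP, in electronic energy, moves the barrier, counted from the reactant at its lowest located minimum, by 0.7 kcal/mol, which counts as about the same. Going from the gas phase to the SMD (solvation model based on density) continuum model of toluene at B3LYP-D3(BJ)/def2-SVP, in electronic energy, lowers the barrier, counted from the reactant at its lowest located minimum, by 1.4 kcal/mol. The second solvent comes in the same two models. Going from the gas phase to a conductor-like polarizable continuum model of acetonitrile at B3LYP-D3(BJ)/def2-SVP, in electronic energy, lowers the barrier, counted from the reactant at its lowest located minimum, by 1.4 kcal/mol. Going from the gas phase to the SMD (solvation model based on density) continuum model of acetonitrile at B3LYP-D3(BJ)/def2-SVP, in electronic energy, lowers the barrier, counted from the reactant at its lowest located minimum, by 2.2 kcal/mol.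

What remains is where the step leads, the closed bicycle. The calculation assigns the step a reaction energy in electronic energy between the separate, relaxed molecules of the two sides at ωB97M-V/def2-TZVP//B3LYP-D3(BJ)/def2-SVP in the gas phase that comes to -4.1 kcal/mol. The path carries a reaction energy in electronic energy between the minima at the two ends of the path at ωB97M-V/def2-TZVP//B3LYP-D3(BJ)/def2-SVP in the gas phase that comes to -4.1 kcal/mol. The method of the geometries yields a reaction energy in electronic energy between the minima at the two ends of the path at B3LYP-D3(BJ)/def2-SVP in the gas phase that comes to 1.5 kcal/mol. The blind forecast of -6.0 kcal/mol for the reaction energy in electronic energy between the separate, relaxed molecules of the two sides at ωB97M-V/def2-TZVP//B3LYP-D3(BJ)/def2-SVP in the gas phase lies 1.9 kcal/mol under the calculated value and counts as a hit.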